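`C[c:3]1[n:7][n:2][cH:5][n:6][n:1]1.[CH:11]#[CH:4]>>C[C@@:3]12[N:7]=[N:2][C@@H:5]([N:6]=[N:1]1)[CH:4]=[CH:11]2`

`C[c:3]1[n:7][n:2][cH:5][n:6][n:1]1.CC(C)[C:4]#[CH:11]>>CC(C)[C:4]1=[CH:11][C@@:3]2(C)[N:7]=[N:2][C@@H:5]1[N:6]=[N:1]2`

Read from left to right, both reactions drawn here are of one class: each is a Diels-Alder reaction of an azine with an alkyne.

The single change between the two structures is on C4: a hydrogen in the hydrogen member, an isopropyl group in the isopropyl member. Everything else is drawn alike. The azine is the same in both: a six-membered ring of four nitrogens and two carbons, running C3, N7, N2, C5, N6, N1. C3 bears a methyl group, C5 a hydrogen. The alkyne is ethyne in the hydrogen member. In the isopropyl member it is a terminal alkyne, with the hydrogen on C11. Two bonds form in both reactions, C3-C11 and C5-C4, and none is drawn as breaking. Note for later: the isopropyl group stands directly on C4, an atom that takes part in a new bond, and that bond runs to the ring carbon bearing the hydrogen. In the ring, C3-N1, C3-N7, N6-C5 and N2-C5 drop to single bonds, while N1-N6 and N7-N2 rise to double bonds. C11-C4, a triple bond in the alkyne, is a double bond in the product. Each product is bicyclic: C3 and C5 are the bridgeheads, linked by three two-atom bridges, N7-N2, N1-N6 and C11-C4.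

Which barrier is the lower is said only for gaps over 1.0 kcal/mol; the zero of both barriers is the separated molecules; both levels use one set of geometries, optimised at B3LYP-D3(BJ)/def2-SVP; the barriers are given in electronic energy, in the gas phase.

At B3LYP-D3(BJ)/def2-SVP the calculation gives 14.2 kcal/mol for the hydrogen member and 12.7 kcal/mol for the isopropyl member; the isopropyl member's is the lower by 1.5 kcal/mol.

For the hydrogen member the barrier at B3LYP-D3(BJ)/def2-TZVP is 16.5 kcal/mol, for the isopropyl member it is 15.5 kcal/mol; the gap, 1.0 kcal/mol, is too close to call.

The change from B3LYP-D3(BJ)/def2-SVP to B3LYP-D3(BJ)/def2-TZVP moves the hydrogen member's barrier by +2.3 kcal/mol and the isopropyl member's by +2.8 kcal/mol; taken as the isopropyl member's barrier less the hydrogen member's, the gap is -1.5 kcal/mol at B3LYP-D3(BJ)/def2-SVP and -1.0 kcal/mol at B3LYP-D3(BJ)/def2-TZVP, a move of 0.5 kcal/mol.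

Across 100 counted pairs of 84 reactions in this class, 2.8 kcal/mol is the median size of a barrier's move and 0.3 kcal/mol that of a gap's; eight of ten gaps move by 0.8 kcal/mol or less; where the gap is called at B3LYP-D3(BJ)/def2-SVP, in 46 pairs, the order holds at B3LYP-D3(BJ)/def2-TZVP in 37, turns in none and is too close to call in 9; this pair is among those counted.

As for a further pair of this class, what the gap is at B3LYP-D3(BJ)/def2-SVP serves as the estimate at B3LYP-D3(BJ)/def2-TZVP, and eight of ten stay within 0.8 kcal/mol of that; a single barrier is another matter: its median move, 2.8 kcal/mol, is at least twice the gap's, 0.3 kcal/mol; none of these numbers says how accurate either level is.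

The gap of this pair moves by 0.5 kcal/mol, which lies within the 0.8 kcal/mol that covers eight cases of ten; the order of the two is called at B3LYP-D3(BJ)/def2-SVP and too close to call at B3LYP-D3(BJ)/def2-TZVP.

How often such an estimate holds was counted on some computed cases of the class; for further cases it may hold less often.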